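`CO[B:4](OC)[CH2:3][C:9]#[C:5]c1ccoc1.[CH2:2]=[O:8]`

The ring of six atoms in which the bonds change is B4, C3, C9, C5, C2, O8, read on this drawing: `CO[B:4](OC)[CH2:3][C:9]#[C:5]c1ccoc1.[CH2:2]=[O:8]>>CO[B:4](OC)[O:8][CH2:2][C:5](c1ccoc1)=[C:9]=[CH2:3]`. The step drawn here, read from left to right, is a propargylboration of an aldehyde, in which the far end of the triple bond takes the carbonyl carbon over a ring of six. The left side has two molecules. The first is a boron compound in which B4 bears two methoxy groups and the methylene carbon C3, and C3 is attached to C9, one end of the triple bond C5-C9. C5, the other end of that triple bond, bears a furan ring, attached through a ring carbon. The second molecule is formaldehyde, with C2 as its carbon and O8 as its oxygen. The right side has one molecule, an allene made of C3, C9 and C5, in which C3 is a methylene end. On the product side C5-C2 forms at the carbon of the former formaldehyde, and B4-O8 forms at its oxygen. C3-B4 breaks, and C3 has no bond to boron on the right. C9-C3 rises to a double bond. C5-C9 is drawn triple on the left and double on the right. O8-C2 drops to a single bond. Boron has two oxygens and one carbon as neighbours on the left, and three oxygens on the right. C2 is a methylene group on the right, bonded to C5 and O8.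

The class is one in which two molecules become one; the geometries, the harmonic frequencies and the energies all come from one level, B3LYP-D3(BJ)/def2-SVP in the gas phase; a reaction energy here is the product side's energy less the reactant side's, taken between the separate, relaxed molecules of the two sides; each species counts as an ideal gas at 1 atm, 298.15 K. In electronic energy the reaction energy is -51.4 kcal/mol, in free energy -34.7 kcal/mol: this step's correction comes to +16.7 kcal/mol. The entropy term alone comes to +13.5 kcal/mol: the product is one molecule where two moved and turned freely, and that motion is now vibration; zero-point energy and thermal enthalpy make up the other +3.2 kcal/mol of the correction. Over all 22,021 computed steps in which two molecules become one, whatever their class, none larger than 28 non-hydrogen atoms, +18.1 kcal/mol is the median correction, and from +16.1 kcal/mol to +19.7 kcal/mol lie four in five; for a similar step of a class not counted here: add 18.1 kcal/mol to its electronic reaction energy; margin 2.0 kcal/mol. The margin is too narrow for some kinds of joining, though, whose correction is only about 15 kcal/mol. Among 34 counted steps of this class the median correction is +15.9 kcal/mol; +14.8 kcal/mol to +16.7 kcal/mol holds four in five; this step lies at the upper end of that range. The reaction energy in free energy of a further step of this class is estimated by its electronic reaction energy plus 15.9 kcal/mol, the margin being 1.1 kcal/mol, as far as that range reaches from the median; the two margins come from how far the corrections scatter; the error of the level itself is in neither. On this step the coarser rule gives -33.3 kcal/mol against -34.7 kcal/mol computed: 1.4 kcal/mol apart, inside the coarser rule's margin of 2.0 kcal/mol. By the class's rule the estimate is -51.4 kcal/mol plus 15.9 kcal/mol, or -35.5 kcal/mol: a gap of 0.8 kcal/mol to the computed -34.7 kcal/mol, inside that rule's margin of 1.1 kcal/mol; on this step the class's rule is the closer of the two.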